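The reactant end of the path holds the bicyclic compound `O=C1[C@H]2CC[C@@H]1C=C2C(=O)C(F)(F)F`, each bond as drawn; with the reacting atoms labelled it is `O=C(C(F)(F)F)[C:8]1=[CH:2][C@H:1]2CC[C@@H:3]1[C:5]2=[O:4]`. The molecule contains a six-membered carbon ring, spanned by a one-carbon bridge. The ring holds the bridgehead carbons C1 and C3, the alkene carbons C2 and C8, and two methylene carbons. The bridge is the carbonyl carbon C5, double-bonded to O4 and singly bonded to C1 and to C3. C2 carries a hydrogen and is joined to C1. C8 is joined to C3, and the trifluoroacetyl group stands on C8.

The whole reaction is `O=C(C(F)(F)F)[C:8]1=[CH:2][C@H:1]2CC[C@@H:3]1[C:5]2=[O:4]>>[O+:4]#[C-:5].O=C(C(F)(F)F)[C:8]1=[CH:3]CC[CH:1]=[CH:2]1`. C1-C5 and C3-C5 break, and C5 leaves with O4 as carbon monoxide, `[C-:5]#[O+:4]`. The six-membered ring stays behind as `O=C([C:8]1=[CH:3]CC[CH:1]=[CH:2]1)C(F)(F)F`. In it C1-C2 rises to a double bond, C8-C3 rises to a double bond, and C2-C8 drops to a single bond. C5-O4 is drawn as a triple bond in carbon monoxide.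

What do C1-C5 and C3-C5 look like at the start of the stretch in which the bonds change? What follows is electronic energy at B3LYP-D3(BJ)/def2-SVP in the gas phase wherever nothing else is named, with each barrier counted from the minimum at the reactant end of the path. Throughout, by bond order is meant the Wiberg bond order in the IAO basis, by charge the IAO charge. The place to look is C5 and its two bonds to the bridgeheads. In the calculation, 1% into the stretch of the path in which the bonds change, the electronic energy at B3LYP-D3(BJ)/def2-SVP in the gas phase stands at 9.2 kcal/mol above the minimum at the reactant end of the path; C1-C5 is 1.69 Å long (bond order 0.81), C3-C5 is 1.54 Å long (0.90).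

The next thing to look at is the top of the climb, the saddle point between the bicyclic compound and the two products. How high is it? The calculation gives a barrier of 31.9 kcal/mol in electronic energy above the minimum at the reactant end of the path at B3LYP-D3(BJ)/def2-SVP in the gas phase. Beside it stands a barrier of 36.0 kcal/mol in electronic energy above the minimum at the reactant end of the path at ωB97M-V/def2-TZVP//B3LYP-D3(BJ)/def2-SVP in the gas phase.

Does the path pause at an intermediate anywhere between its two ends, a species with C5 still bonded to one bridgehead alone? The path runs in one stage.

Where on that path does the saddle point lie? The transition state comes at 60% of the stretch of the path in which the bonds change, and judged by how far the bond changes have come, the transition state is central.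

Two bonds leave C5, and the next question concerns their timing. Do C1-C5 and C3-C5 break together, or one after the other? Along the path C1-C5 changes before C3-C5. The marks on the path are these: C1-C5 reaches half of its change at 34% of the stretch of the path in which the bonds change, and C3-C5 reaches half of its change at 65% of that stretch.

Now the geometry at the saddle point itself: what stands between C5 and each bridgehead there? Along the computed path, 60% into the stretch of the path in which the bonds change, the electronic energy at B3LYP-D3(BJ)/def2-SVP in the gas phase stands at 31.9 kcal/mol above the minimum at the reactant end of the path; C1-C5 is 2.51 Å long (bond order 0.21), C3-C5 is 1.86 Å long (0.55). Set side by side at this point, at the transition state, C3-C5 is less advanced than C1-C5.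

The final look goes to the product end of the stretch, where carbon monoxide and the ring are parting. How much of each bond to C5 remains there? On the computed path, 97% into the stretch of the path in which the bonds change, the electronic energy at B3LYP-D3(BJ)/def2-SVP in the gas phase stands at 18.2 kcal/mol above the minimum at the reactant end of the path; C1-C5 is 2.84 Å long (bond order 0.03), C3-C5 is 2.47 Å long (0.08).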